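`COC(=O)[C:3]1=[CH:2][C@@H:6]2[C@@H](OC)C[C@H:4]1[O:5][C:9]2=O`

Bonds to sort out by label: C6-C9 and C4-O5, in this step: `COC(=O)[C:3]1=[CH:2][C@@H:6]2[C@@H](OC)C[C@H:4]1[O:5][C:9]2=O>>COC(=O)[C:3]1=[CH:4]C[C@H](OC)[CH:6]=[CH:2]1.O=[C:9]=[O:5]`.

The step drawn here, read from left to right, is a retro-Diels-Alder loss of carbon dioxide from the bicyclic adduct of a 2-pyrone and an alkene.

The left side is one molecule, a bicyclic lactone. Its bridgeheads are C4 and C6, and three two-atom bridges join them: the alkene C2-C3, the lactone unit O5-C9, and a saturated pair made of a methylene next to C4 and a methoxy-bearing carbon next to C6. C9 is the lactone carbonyl carbon: it carries a double-bonded oxygen, is singly bonded to O5, and is attached to C6. C4 bears one hydrogen and is bonded to O5, C3 and the methylene. C6 bears one hydrogen and is bonded to C9, C2 and the methoxy-bearing carbon. C3 carries the methyl ester group, and C2 carries one hydrogen.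

The right side is two separate molecules. One is carbon dioxide, built from C9, O5 and the carbonyl oxygen of the lactone. The other is a six-membered carbocycle, a cyclohexadiene.

Now the bond changes. C6-C9 breaks and C4-O5 breaks. No pair of atoms that stood apart on the left is bonded on the right. C6-C2 rises to a double bond, C3-C4 rises to a double bond, and C2-C3 drops to a single bond. C4 and C6 are the end carbons of the diene, C2 and C3 its inner carbons. O5-C9 rises to a double bond.

The geometries come from B3LYP-D3(BJ)/def2-SVP and stay the same at both levels; a reaction energy is the difference between the separate, relaxed molecules of the two sides; the energies are electronic, in the gas phase.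

At B3LYP-D3(BJ)/def2-SVP this step's reaction energy is -1.5 kcal/mol; at B3LYP-D3(BJ)/def2-TZVP it is -8.4 kcal/mol, a shift of -6.9 kcal/mol.

Among the 384 steps counted for this class, shifts run from -7.5 kcal/mol to -6.2 kcal/mol in eight cases of ten, with a median of -6.7 kcal/mol; among those counted, this step lies inside that span.

Given a further step of the class, take 6.7 kcal/mol off its reaction energy at B3LYP-D3(BJ)/def2-SVP to estimate the one at B3LYP-D3(BJ)/def2-TZVP, give or take 0.8 kcal/mol, that span's farthest reach from its median; such a margin covers the move from one level to the other and says nothing of the error left at the second.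

Applied to this step, the rule turns -1.5 kcal/mol into -8.2 kcal/mol (less 6.7 kcal/mol); the value computed at B3LYP-D3(BJ)/def2-TZVP is -8.4 kcal/mol, a gap of 0.2 kcal/mol, inside the margin.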